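Let us start at the board with the frontier orbitals of the two molecules in front of us: partner A is `C[C:3]#[N+:7][O-:2]`, which bears O2, C3 and N7, and partner B is `[S:1]=[C:5](c1ccccc1)c1ccccc1`, which bears S1 and C5. Partner A has the HOMO of partner A at -6.8 eV at B3LYP-D3(BJ)/def2-SVP and the LUMO of partner A at 0.8 eV at B3LYP-D3(BJ)/def2-SVP. Partner B has the HOMO of partner B at -5.8 eV at B3LYP-D3(BJ)/def2-SVP and the LUMO of partner B at -2.6 eV at B3LYP-D3(BJ)/def2-SVP. Which pairing of a filled orbital on one molecule with the empty orbital on the other lies closer? Crossing the two sets over, the gap from the HOMO of partner A to the LUMO of partner B at B3LYP-D3(BJ)/def2-SVP, 4.3 eV, is smaller than the gap from the HOMO of partner B to the LUMO of partner A at B3LYP-D3(BJ)/def2-SVP, 6.6 eV.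

Now we write out the whole reaction as drawn: `C[C:3]#[N+:7][O-:2].c1ccc([C:5](c2ccccc2)=[S:1])cc1>>C[C:3]1=[N:7][O:2][C:5](c2ccccc2)(c2ccccc2)[S:1]1`. As drawn, from left to right, this step is a 1,3-dipolar cycloaddition of a nitrile oxide to a thiocarbonyl group.

What do the drawn structures ask of us? Two bonds form, C3-S1 and O2-C5. The product ring holds five atoms: C3, N7, O2, C5 and S1. C3-N7 is drawn triple on the left and double on the right, and S1-C5 drops to a single bond. On the left, N7 carries a formal plus charge and O2 a formal minus charge; the product carries neither. As for the groups on the reacting atoms, C3 bears a methyl group and C5 bears two phenyl groups.

That leaves us several open questions. Does one new bond change first? How far has each come at the saddle point? Does either partner give electrons? How high is the climb, and where does the step end? One convention for what comes next: by bond order is meant the Wiberg bond order in the IAO basis, by charge the IAO charge, at B3LYP-D3(BJ)/def2-SVP.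

Let us take the path itself. The path has a single stage, and along the path C3-S1 changes before O2-C5. At the saddle point the reacting atoms form a ring of five, with lengths of 2.35 Å for C3-S1 and 2.49 Å for O2-C5 at the transition state. Beside these we hold C3-S1 at 1.77 Å at the product end of the path and O2-C5 at 1.43 Å. Next we look at the bond orders of the new bonds: the bond order of C3-S1 at the transition state, 0.33, is larger than that of O2-C5, 0.17. Measured as progress, C3-S1 stands at 31% of its change in bond order at the transition state, and O2-C5 stands at 18% of its change in bond order. The two forming bonds have made 24% of their change in bond order on average, and the transition state is early. The optimised structure also has a synchronicity of 0.72 at the transition state.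

What about the bonds already drawn on the left? The same structure has a C3-N7 bond order of 2.12 at the transition state, an S1-C5 bond order of 1.50 and an N7-O2 bond order of 1.39.

Now we ask about electrons passing between the partners. The calculation finds a net charge of -0.01 e on partner A at the transition state and a net charge of 0.01 e on partner B at the transition state.

We come to the energies, and the level is ωB97M-V/def2-TZVP//B3LYP-D3(BJ)/def2-SVP in the gas phase and the energies are given in free energy (low modes after Grimme, 1 M), unless something else is named; a barrier is counted from the complex of the two partners. How high is the climb? The step has a 13.5 kcal/mol barrier in free energy (low modes after Grimme, 1 M) above the complex of the two partners at ωB97M-V/def2-TZVP//B3LYP-D3(BJ)/def2-SVP in the gas phase. And where does it end? The path closes with a reaction energy of -31.2 kcal/mol in free energy (low modes after Grimme, 1 M) between the minima at the two ends of the path at ωB97M-V/def2-TZVP//B3LYP-D3(BJ)/def2-SVP in the gas phase.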